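We start from the same two molecules on every path: the diene `C1CC1/[CH:5]=[CH:7]/[CH:9]=[CH2:2]` and the dienophile `O=C[C:6](F)=[CH2:3]`. The diene carries a cyclopropyl group on C5, and its other terminal carbon, C2, is a methylene end. The dienophile carries fluorine and the formyl group on C6, and C3 is its methylene end. Which carbon of the diene meets which carbon of the dienophile? That is the first branch of our fork.

Let us draw the meta branch as `C1CC1/[CH:5]=[CH:7]/[CH:9]=[CH2:2].O=C[C:6](F)=[CH2:3]>>O=C[C@:6]1(F)[CH2:2][CH:9]=[CH:7][C@@H:5](C2CC2)[CH2:3]1`. Here C2-C6 and C5-C3 form. On the ortho branch, C2-C3 and C5-C6 form. Either way, a six-membered carbon ring closes. In the meta products, C3 stands between C5 and C6 in the ring, while in the ortho products C5 and C6 are neighbours. On all four paths C9-C7 rises to a double bond, and C2-C9 and C7-C5 each drop to a single bond. The double bond between C3 and C6 also drops to a single bond.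

The second branch goes by name, endo or exo, with formyl as the reference group: at an endo transition state it points towards the diene's two inner carbons, and at an exo one it points away from them. That gives us four paths. Exo meta leads to `O=C[C@:6]1(F)[CH2:2][CH:9]=[CH:7][C@@H:5](C2CC2)[CH2:3]1`, exo ortho to `O=C[C@@:6]1(F)[CH2:3][CH2:2][CH:9]=[CH:7][C@@H:5]1C1CC1`, endo ortho to `O=C[C@:6]1(F)[CH2:3][CH2:2][CH:9]=[CH:7][C@@H:5]1C1CC1` and endo meta to `O=C[C@@:6]1(F)[CH2:2][CH:9]=[CH:7][C@@H:5](C2CC2)[CH2:3]1`. The two products of each pair differ in their arrangement at C6 as drawn.

So what is open? How far have the new bonds come at each transition state, how high is each barrier, and how do the four transition states differ?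

Let us take the geometries on the board. When we speak of how far a bond has come, by bond order is meant the Wiberg bond order in the IAO basis, at B3LYP-D3(BJ)/def2-SVP. We begin with exo meta, where the optimised structure has lengths of 2.41 Å for C2-C6 and 2.10 Å for C5-C3 at the transition state of the exo meta path, and the two forming bonds have made 35% of their change in bond order on average. Moving to exo ortho, we find lengths of 1.99 Å for C2-C3 and 2.79 Å for C5-C6 at the transition state of the exo ortho path, and the two forming bonds have made 32% of their change in bond order on average. Endo ortho comes out with lengths of 2.00 Å for C2-C3 and 2.70 Å for C5-C6 at the transition state of the endo ortho path, and the two forming bonds have made 33% of their change in bond order on average. Endo meta has lengths of 2.42 Å for C2-C6 and 2.09 Å for C5-C3 at the transition state of the endo meta path, and the two forming bonds have made 35% of their change in bond order on average.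

Now we can ask how high each barrier is. One convention first: unless something else is named, an energy here is an electronic energy at ωB97M-V/def2-TZVP on geometries from B3LYP-D3(BJ)/def2-SVP in the gas phase and a barrier is counted from the separated molecules. For the four paths on the board, in rising order of the barrier in electronic energy above the separated molecules at ωB97M-V/def2-TZVP//B3LYP-D3(BJ)/def2-SVP in the gas phase: the endo ortho path, 15.5 kcal/mol; the exo ortho path, 16.8 kcal/mol, and the endo meta path, 17.2 kcal/mol, and the exo meta path, 17.3 kcal/mol, about the same. Across the series the calculation shows a range of 1.8 kcal/mol between the lowest and the highest value of the barrier in electronic energy above the separated molecules at ωB97M-V/def2-TZVP//B3LYP-D3(BJ)/def2-SVP in the gas phase in the series.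

Let us pair the paths off. Within the ortho pair, the endo ortho path is favoured over the exo ortho path, of the paths computed. In numbers, the barrier in electronic energy above the separated molecules at ωB97M-V/def2-TZVP//B3LYP-D3(BJ)/def2-SVP in the gas phase of the exo ortho path lies 1.3 kcal/mol above that of the endo ortho path. Within the endo pair, the barrier in electronic energy above the separated molecules at ωB97M-V/def2-TZVP//B3LYP-D3(BJ)/def2-SVP in the gas phase of the endo ortho path lies 1.7 kcal/mol below that of the endo meta path.

We also want the other end of each path, with the product relaxed on its own. Exo meta comes to a reaction energy on the exo meta path of -46.9 kcal/mol in electronic energy between the separate, relaxed molecules of the two sides at ωB97M-V/def2-TZVP//B3LYP-D3(BJ)/def2-SVP in the gas phase. Exo ortho comes to a reaction energy on the exo ortho path of -48.0 kcal/mol in electronic energy between the separate, relaxed molecules of the two sides at ωB97M-V/def2-TZVP//B3LYP-D3(BJ)/def2-SVP in the gas phase. Endo ortho comes to a reaction energy on the endo ortho path of -46.0 kcal/mol in electronic energy between the separate, relaxed molecules of the two sides at ωB97M-V/def2-TZVP//B3LYP-D3(BJ)/def2-SVP in the gas phase. Endo meta comes to a reaction energy on the endo meta path of -47.7 kcal/mol in electronic energy between the separate, relaxed molecules of the two sides at ωB97M-V/def2-TZVP//B3LYP-D3(BJ)/def2-SVP in the gas phase.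

Back to the transition states, one question at a time. Where do they stand along their paths? In the calculation, the transition state is early in all four paths. How evenly do the two new bonds develop? For our four structures, in rising order of the synchronicity at the transition state: the exo ortho path, 0.46, and the endo ortho path, 0.49, about the same; the endo meta path, 0.71, and the exo meta path, 0.74, about the same.

Which new bond has come further on each path? Looking at the meta pair, at the transition state of the exo meta path, C2-C6 is less advanced than C5-C3, and C5-C3 is further along than C2-C6 at the transition state of the endo meta path. Looking at the ortho pair, C2-C3 is further along than C5-C6 at the transition state of the exo ortho path, and at the transition state of the endo ortho path, C2-C3 is further along than C5-C6.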